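Bonds to make and break, with the labels of `FC(F)(F)[C:5]#[N+:2][S-:3].CO[C@@H](C)[CH:8]=[O:9]>>CO[C@@H](C)[C@H:8]1[S:3][N:2]=[C:5](C(F)(F)F)[O:9]1`: C5-O9 and S3-C8 are new, and no pair of atoms comes apart outright. As drawn, from left to right, this step is a 1,3-dipolar cycloaddition of a nitrile sulfide to a carbonyl group.

The molecule on the left is a chain of three heavy atoms, C5, N2 and S3, with a triple bond between C5 and N2, a formal plus charge on N2 and a formal minus charge on S3. A trifluoromethyl group stands on C5. Its partner is an aldehyde: C8 carries a hydrogen and a double bond to O9, and the carbon next to C8 is a stereocentre bearing a methoxy group and a methyl group.

The product is one neutral molecule built on a five-membered ring of one sulfur, one nitrogen, one oxygen and two carbon atoms. C5-O9 joins the nitrile carbon to the carbonyl oxygen, and S3-C8 joins the sulfur to the carbonyl carbon. C5-N2 drops to a double bond, and C8-O9 drops to a single bond. The formal charges on N2 and S3 are gone from the product as drawn. C8 is a stereocentre on the product side, drawn with one definite configuration.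

Both reaction energies are taken between the separate, relaxed molecules of the two sides, the reactant side's energy being taken off the product side's; the class is one in which two molecules become one; energies, geometries and harmonic frequencies alike come from B3LYP-D3(BJ)/def2-SVP, gas phase. This step has an electronic reaction energy of -41.4 kcal/mol; with zero-point energy it stands at -37.6 kcal/mol: a correction of +3.8 kcal/mol. Every vibration keeps some energy even at absolute zero, its zero-point energy; one molecule made from two has more vibrations than the two had together. Over all 22,029 computed steps in which two molecules become one, whatever their class, none larger than 28 non-hydrogen atoms, the median of the corrections is +4.5 kcal/mol and four in five fall between +3.4 kcal/mol and +5.6 kcal/mol; for a step whose class is not counted, that gives: electronic reaction energy plus 4.5 kcal/mol, margin 1.1 kcal/mol. That margin comes from the classes counted, most of them cycloadditions, and holds less often outside them. Among 63 counted steps of this class the median correction is +3.7 kcal/mol; +3.1 kcal/mol to +4.6 kcal/mol holds four in five; the step told here stands inside that range. To estimate the reaction energy with zero-point energy of a further step of this class, add 3.7 kcal/mol to its electronic reaction energy and allow 0.9 kcal/mol, that range's farthest reach from its median; the two margins come from how far the corrections scatter; the error of the level itself is in neither. This step by the coarser rule: -36.9 kcal/mol, against -37.6 kcal/mol from the calculation, a gap of 0.7 kcal/mol, inside that rule's margin of 1.1 kcal/mol. By the class's rule the estimate is -41.4 kcal/mol plus 3.7 kcal/mol, or -37.7 kcal/mol: a gap of 0.1 kcal/mol to the computed -37.6 kcal/mol, inside that rule's margin of 0.9 kcal/mol; here the class's rule comes nearer. On the same geometries the more reliable ωB97M-V/def2-TZVP gives this step an electronic reaction energy of -50.7 kcal/mol.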